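In `C[c:1]1[n:3][n:9](-c2cccc(F)c2)[c:8](=O)[o:4]1>>C[C:1]#[N+:3][N-:9]c1cccc(F)c1.O=[C:8]=[O:4]` the ring bonds C1-O4 and N9-C8 have to break, and no pair of atoms that stands apart in the reactant has to be joined. The step drawn here, read from left to right, is a loss of carbon dioxide from a 1,3,4-oxadiazol-2(3H)-one to a nitrile imine.

What does the reactant hold? `C[c:1]1[n:3][n:9](-c2cccc(F)c2)[c:8](=O)[o:4]1` is a five-membered ring, and going round it one meets C1, N3, N9, C8 and O4, with O4 closing back to C1. The two nitrogens are neighbours, and O4 stands between the two ring carbons.

What sits at each reacting atom? C1 bears a methyl group and is bonded within the ring to N3 and O4. N3 bears no substituent. N9 bears a fluorophenyl group, with the fluorine meta to the carbon attached to N9. C8 is a carbonyl carbon: it carries an exocyclic oxygen and is bonded within the ring to N9 and O4. No ring atom bears a hydrogen.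

Where do the two breaking bonds cut the ring? C1-O4 and N9-C8 share no atom, and they divide the five ring atoms into two parts. One part is the pair C8 and O4 with the carbonyl oxygen, the other is the open chain of C1, N3 and N9.

What is new in the products? C8-O4 rises to a double bond, which makes C8 and its two oxygens the linear `O=C=O`. The chain is `C[C:1]#[N+:3][N-:9]c1cccc(F)c1`: C1-N3 is drawn there as a triple bond, N3 bears a formal positive charge, and N9 bears a formal negative charge. C1 keeps its methyl group and N9 its fluorophenyl group.

Gas phase, electronic energies, barriers from the reactant at its lowest located minimum; the geometries come from B3LYP-D3(BJ)/def2-SVP. 53.9 kcal/mol at B3LYP-D3(BJ)/def2-SVP, 59.6 kcal/mol at ωB97M-V/def2-TZVP: this step's barrier moves by +5.7 kcal/mol between the two. Of its class 82 steps are computed alike: for them that move has a median of +5.6 kcal/mol, and eight of ten lie between +5.0 kcal/mol and +6.7 kcal/mol: this step lies inside that span. A next step of this class computed alike: its barrier at B3LYP-D3(BJ)/def2-SVP plus the class's median, give or take 1.1 kcal/mol, is what to expect at ωB97M-V/def2-TZVP: it held in eight of ten or more of these steps. For this step too the sum came within the allowance: 59.5 kcal/mol, 0.1 kcal/mol from its barrier at ωB97M-V/def2-TZVP; without the median added the miss is 5.7 kcal/mol; this step is one of the 82 steps counted.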